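How high is the barrier when a ruthenium hydride meets this ketone? The step is drawn here: `C[C@@H]1CCn2nc(COc3ccccc3)cc2[C:3]1=[O:4].[RuH2:5]<-1<-2(<-[P](CC[NH:1]2CC[P]1(C)C)(C)C)<-[C-]#[O+]>>C[C@@H]1CCn2nc(COc3ccccc3)cc2[C@@H:3]1[O-:4].[RuH+:5]<-1<-2(<-[NH:1](CC[P]1(C)C)CC[P]2(C)C)<-[C-]#[O+]`. The step is the shift of a hydride from a pincer complex of ruthenium to a carbonyl group, as far as the ion pair. An arrow in the drawing is a bond whose two electrons come from the ligand. Both geometries and energies come from the neural network potential OrbMol v2. The carbonyl group C3-O4 belongs to a ring ketone fused to a pyrazole ring. The ring carbon bonded to C3 carries a methyl group, and the pyrazole ring carries a phenoxymethyl group. In the starting complex Ru5 bears carbon monoxide and an amine pincer with two dimethylphosphino arms. Besides H5, a second hydride sits on Ru5, and H1 sits on N1. As drawn, C3-H5 forms while Ru5-H5 breaks. In the drawn product, C3 carries O4 as an alkoxide, and the ruthenium fragment is a cation. The drawing leaves several questions open. Do the two molecules begin apart or together? How far has H5 travelled at the top of the barrier, and does O4 already meet H1 there? Does H5 part fully from Ru5 in the final form, and where does H1 end up? The account runs through three points: the starting form, the top of the barrier and the final form. At the start the two drawn molecules make up one complex. At the top of the barrier C3-H5 is 1.61 Å, and Ru5-H5 stands at 1.74 Å at the top of the barrier. O4···H1 measures 1.97 Å at the top of the barrier, and at the top of the barrier N1-H1 comes to 1.03 Å. O4-C3 is 1.25 Å at the top of the barrier, and Ru5-N1 is 2.19 Å at the top of the barrier. The angle Ru5-H5-C3 is 143° at the top of the barrier, and at the top of the barrier the angle N1-H1-O4 comes to 151°. The drawing leaves it out, but at the end H5 is still held by Ru5 as well. At the end H1 is still on N1 and holds O4, and the two ions lie together as a pair. Bond lengths at the start and the end are left out, as too few were checked. OrbMol v2 imitates ωB97M-V/def2-TZVPD, and a small network trained at this level on similar steps corrected its electronic energies. Zero-point energy is not part of the electronic energies, and a hydrogen moves in this step. Gas-phase electronic energy is meant, counted from the starting minimum. The path crosses a saddle point 5.6 kcal/mol above the start. The barrier starts from a single arrangement and conformer of the partners, and a lower one may exist. The end lies 2.1 kcal/mol above the start. The remaining steps of the cycle were left out.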